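The first reaction is `C[C:1]#[CH:7].C[CH2:5][CH:9]=O>>C/[C:1](=[CH:7]/[CH2:5]C)[CH:9]=O`. C1 and C7 are the two carbons of the alkyne: C1 is the inner one, bonded to a methyl group, and C7 is the terminal one, bonded to a single hydrogen. C5 and C9 belong to the aldehyde: C9 is the carbonyl carbon, bonded to oxygen and to one hydrogen, and C5 is the methylene carbon beside it, which carries the methyl group at the end of the chain.

The second reaction is `C[C:3]#[N:12].C=N[CH:2]=O>>C=N[C:2](=O)/[N:12]=[CH:3]/C`. C3 and N12 are the two atoms of the cyano group: C3 is the carbon, bonded to a methyl group, and N12 is the nitrogen, with C3 as its sole neighbour. C2 is the carbon of a formyl group, and H2 is the hydrogen on that carbon. Beside its oxygen and H2, C2 is bonded to a nitrogen, and that nitrogen is doubly bonded to a terminal methylene group.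

The bonds come next, starting with the alkyne and the aldehyde. C5-C9 breaks, and the formyl group parts from the ethyl group of the aldehyde. C5-C7 forms, C9-C1 forms, and C1-C7 drops to a double bond. The ethyl group now stands on C7, beside the hydrogen that C7 already bore, and the formyl group stands on C1, beside the methyl group. Every hydrogen in this drawing stays on the carbon that held it at the start. What is new at the end is a carbon-carbon double bond attached directly to the carbonyl group, and the aldehyde function remains, now on C1. At the transition state of the first reaction the reacting atoms form a ring of four atoms, with C5, C7, C1 and C9 in that order around it.

The nitrile and the formyl compound change in another way. C2-H2 breaks. C3-H2 forms, C2-N12 forms, and C3-N12 drops to a double bond. H2 passes from C2 to C3, and the carbonyl carbon C2 takes N12 as its new neighbour. What is new at the end is a carbon C3 that bears H2 and the methyl group and is doubly bonded to N12, and a carbonyl group with a nitrogen on each side. The methylene group and its double bond to nitrogen pass through unchanged. At the transition state of the second reaction the reacting atoms also form a ring of four atoms, with C2, N12, C3 and H2 in that order around it, and a hydrogen is one of the ring members.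

Laid side by side, the drawings share a plan. In each, a triple bond with a methyl group at one end becomes a double bond, and a carbonyl carbon gives up one of its bonds and gains a new one to the former triple bond. The differences lie in the atoms. Nitrogen appears throughout the second reaction and nowhere in the first. The triple bond joins two carbons in the alkyne and a carbon to a nitrogen in the nitrile. The bond cut at the carbonyl carbon runs to carbon in the aldehyde and to hydrogen in the formyl compound. In the nitrile and the formyl compound the hydrogens sit on the methyl group, the methylene group and the formyl carbon, and the one on the formyl carbon is H2.

Read against each other, one or more of the bonds that form or break in the second reaction end at a hydrogen atom, in the first reaction none does; both start from two molecules and end as one; the two are paired because their electronic barriers lie within 5.0 kcal/mol, their heavy atoms within three, they share no molecule and are not of one class.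

Both products retain the carbon-oxygen double bond of the carbonyl group drawn at the start.

The level is ωB97M-V/def2-TZVP on geometries from B3LYP-D3(BJ)/def2-SVP in the gas phase throughout; each barrier is counted from the separated molecules. Temperature 298.15 K; zero-point and thermal terms from a frequency calculation at B3LYP-D3(BJ)/def2-SVP.

The first reaction's barrier in kcal/mol: electronic energy 69.4; with zero-point energy 69.8; enthalpy 69.1; free energy (harmonic, 1 atm) 81.2; free energy (low modes after Grimme, 1 M) 79.4. From electronic energy to free energy, the second reaction's barrier in kcal/mol reads 73.0 (electronic energy), 71.8 (zero-point energy added), 70.9 (enthalpy), 83.0 (free energy, harmonic, 1 atm), 81.2 (free energy, low modes after Grimme, 1 M).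

At 298.15 K a move of the standard state from 1 atm to 1 M takes 1.9 kcal/mol (RT ln 24.46) off both free-energy barriers: two molecules become one saddle point in each reaction. What is left of the last step once the standard state is set aside, +0.1 in the first reaction and +0.1 kcal/mol in the second, is the low modes' treatment after Grimme.

In electronic energy the second reaction's barrier is the higher by 3.6 kcal/mol, in free energy (low modes after Grimme, 1 M) by 1.8 kcal/mol: the gap has shrunk by 1.8 kcal/mol. Zero-point energy gives +1.6, the step to enthalpy +0.2, the step to free energy 0.0 and the last step 0.0 kcal/mol to the first reaction's barrier less the second's; a plus raises the first reaction's barrier against the second's. No other step moves the gap as far as zero-point energy does; in 57 of every 100 pairs of this kind (a hydrogen at the changing bonds in one reaction alone; both from two molecules to one) chosen as this one is, computed alike, in which one step leads at all, the same step leads. Zero-point energy shifts the second reaction's barrier by -1.2 and the first reaction's by +0.4 kcal/mol; the lower of the two steps is the second reaction's.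

C2-H2 joins the carbonyl carbon to its hydrogen at the formyl end of the molecule that bears the methylene group, and it breaks on the way to the product.

The drawings show ten bonds to hydrogen at the start of the first reaction and six at the start of the second. The first reaction has ten modes above 2,500 cm-1 in the two separate molecules and ten at the saddle point; the second has six and five; in both the first count equals the number of bonds to hydrogen atoms; in the second reaction one bond to hydrogen breaks, C2-H2, and one such mode is missing at the saddle point; in the first reaction none breaks and none is missing. The first reaction's zero-point step has +0.1 from the modes above 2,500 cm-1 and +0.3 kcal/mol from all other modes together, the second's -4.2 and +3.0 kcal/mol: the part of the modes above 2,500 cm-1 is the lower in the second reaction. As in 67 of 100 pairs of this kind, the reaction with a hydrogen among the atoms whose bonds form or break has the lower zero-point step; this share is counted over all pairs of the kind, and asks only which zero-point step is the lower. Stretches of bonds to hydrogen make up the modes above 2,500 cm-1; the second reaction's saddle point has one such stretch fewer than the two separate molecules, that of the bond to hydrogen that breaks, and that stretch's zero-point energy comes off the barrier; of the gap of 4.3 kcal/mol that the modes above 2,500 cm-1 put between the two zero-point steps, all other modes together close 2.7 kcal/mol again.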